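`CCOC(=O)[C:8]1=[CH:3][CH2:5][C:1]1=O`

C1-C5, C1-C8, C3-C5 and C8-C3 are the bonds to track in `CCOC(=O)[C:8]1=[CH:3][CH2:5][C:1]1=O>>CCOC(=O)[C:8]([CH:3]=[CH2:5])=[C:1]=O`. As drawn, from left to right, this step is an electrocyclic ring opening of a cyclobutenone to a vinylketene.

Left side first. The molecule is a ring of four carbons, C8, C3, C5 and C1 in that order round the ring, and C1-C5 and C1-C8 are the two ring bonds at the carbonyl carbon C1. C8 and C3 share the ring's carbon-carbon double bond, C1 carries a doubly bonded oxygen, and C5 is a methylene carbon between C3 and C1.

Right side. The ring is gone and the same four carbons now form an open skeleton. C1 stands between C8 and its oxygen, doubly bonded on both sides, which is the ketene unit. C3 and C5 make up a vinyl group on C8, with C5 as the terminal methylene.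

Now the bonds, one at a time. C1-C5 breaks. It is the one bond lost in this step, and no two atoms that were apart become joined, so the ring opens and nothing new closes. The other three bonds link the same atoms on both sides and change in order alone. C8-C3 drops to a single bond. C1-C8 rises to a double bond. C3-C5 rises to a double bond. Counting carbon-carbon double bonds among the four reacting carbons gives one on the left and two on the right. The oxygen on C1 stays doubly bonded to it throughout.

What sits on these atoms? C8 bears the ethyl ester group, joined through the ester's carbonyl carbon, on both sides of the arrow. That group is the one substituent on the four reacting carbons. C8 has C3 and C1 as its neighbours in the skeleton, which places the ester group one atom away from each of them. The two ends of the breaking bond, C1 and C5, carry the ketone oxygen and two hydrogens respectively. C3 has its one hydrogen on both sides, and C5 keeps its two.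

A bond's progress is the share made of its change in Wiberg bond order from end to end of the path; the energies, electronic, in the gas phase, at B3LYP-D3(BJ)/def2-SVP, count from the minimum at the reactant end of the path. This step's barrier is 21.9 kcal/mol and its reaction energy -8.8 kcal/mol. At the saddle point C1-C5 measures 2.05 Å (bond order 0.47). There the breaking bond has come 52% of its way; in its class, 632 steps computed alike, the median is 59% and eight of ten lie between 56% and 63%: this step lies under the lower end of that span. Of these steps the half with a reaction energy of -1.5 kcal/mol or under has its saddle points at a median of 58%, the other half at 60%: in this class the bonds have come less far at the saddle points of the steps with the lower reaction energies; this step is of the half with the lower reaction energies. Over 87 classes computed alike the classes' saddle points lie at a median of 27% in the most downhill third of the classes, by their median reaction energies (-107.9 kcal/mol to -31.5 kcal/mol), of 39% in the middle third and of 51% in the third at the uphill end (-9.5 kcal/mol to +39.7 kcal/mol); this step's class, at -1.5 kcal/mol, stands in the last third; for related steps textbooks know this direction, the more downhill the earlier the saddle point, as the Hammond postulate. Within 4 points of the median of this step's class: there lie eight of ten or more of its steps, and so much a next step of the class has to allow for; less far the lower that next step's reaction energy.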